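Begin with what the forecaster could see, and with what it could not. It had the structures, the list of bonds that change, the level and the medium, and it had no number from the calculation. You stand in the same place now. Here is the step as drawn: `N/[C:6]([C:5](=O)O)=[CH:8]/[O:7]O>>O=[C:5](O)[O:7]O.N[C:6]#[CH:8]`.

Read the left side with me. C6 carries an amino group and is double-bonded to C8. C6 also carries the carboxyl group through its carbon, C5. C8 carries O7, and O7 is joined to a second oxygen that bears a hydrogen. What has to happen on the way to the right side? C5-C6 breaks and C8-O7 breaks, while C5-O7 forms. C6-C8 is drawn double on the left and triple on the right. The two products are `O=C(O)OO` and `C#CN`.

How did the forecaster read this? It pictured C5 leaving C6 and migrating across the double bond to O7 in one concerted shift. It argued that this pattern was electronically disfavoured. It reasoned that the path would also have to pay for bending the vinyl fragment into a linear alkyne. The forecaster expected the amino group on C6 and the weak oxygen-oxygen bond beside O7 to help. It concluded that this help would leave the orbital mismatch of a four-membered transition state in place. The barrier should then lie above typical pericyclic values and below a simple homolysis.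

How would the bonds share the work? The forecaster assumed roughly balanced progress, so the transition state should be central. It reasoned that C8-O7 should stretch less in absolute terms than C5-C6, because the carbon-oxygen bond was shorter and polar.

Now turn to the calculation. It locates a saddle point with a single imaginary frequency of 488i cm-1. What moves in that mode? Of the stretching of the three forming and breaking bonds in the imaginary mode, C5-C6 makes up 69%.

How high is the climb to that point? Unless something else is named, an energy here is an electronic energy at M06-2X/def2-TZVP on geometries from B3LYP-D3(BJ)/def2-SVP in the gas phase, and a barrier is counted from the minimum at the reactant end of the path. On the geometries optimised at B3LYP-D3(BJ)/def2-SVP, the saddle point's and those of the minima on both sides, the barrier in electronic energy above the minimum at the reactant end of the path in the gas phase comes to 82.3 kcal/mol at B3LYP-D3(BJ)/def2-SVP, 80.7 kcal/mol at ωB97M-V/def2-TZVP and 83.0 kcal/mol at M06-2X/def2-TZVP. The blind forecast of 58.0 kcal/mol for the barrier in electronic energy above the minimum at the reactant end of the path at M06-2X/def2-TZVP//B3LYP-D3(BJ)/def2-SVP in the gas phase came out 25.0 kcal/mol too low.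

And how do the two ends of the path compare? The step comes with a reaction energy in electronic energy between the minima at the two ends of the path at M06-2X/def2-TZVP//B3LYP-D3(BJ)/def2-SVP in the gas phase that comes to 23.6 kcal/mol.

Now look at the ring of four atoms, one bond at a time. Take the carbon-carbon bond that breaks. The path runs from C5-C6 measuring 1.50 Å at the reactant end of the path to C5-C6 measuring 1.77 Å at the transition state. The forecast of 2.05 Å for C5-C6 came out 0.28 Å too long.

What about the other bond that breaks? Here the path runs from C8-O7 measuring 1.35 Å at the reactant end of the path to C8-O7 measuring 2.04 Å at the transition state. The forecast of 1.85 Å for C8-O7 came out 0.19 Å too short.

For the new bond, the optimised structure has C5-O7 measuring 1.52 Å, and the path ends with C5-O7 measuring 1.36 Å at the product end of the path.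

Lengths are one measure of a bond, and you can ask the same question with a second one. The bond orders are of Wiberg's kind, in the IAO basis and the charges are IAO charges, at B3LYP-D3(BJ)/def2-SVP. What do the three bonds look like at the top of the climb? The calculation finds a bond order of 0.72 for C5-O7 at the transition state, a bond order of 0.53 for C5-C6 and a bond order of 0.29 for C8-O7. The fourth changing bond stands with a bond order of 2.03 for C6-C8.

Now count each bond against its own start and end. C5-O7 stands at 70% of its change in bond order. C5-C6 stands at 46% of its change in bond order, and C8-O7 stands at 73% of its change in bond order.

What of the sequence along the path? Along the path C5-O7 changes before C5-C6, and along the path C5-O7 and C8-O7 change together. How is the whole change divided up? Along the path the bonds change in one stage, with a synchronicity of 0.87 at the transition state.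

One last figure brings the three bonds into a single value. The three forming and breaking bonds have made 63% of their change in bond order on average at the transition state. The blind forecast that the transition state would be central does not hold: the saddle point is late.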